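Take `CC(=O)[C:5]#[N+:6][O-:7].CO[C@H](C)[CH:4]=[O:1]>>CO[C@H](C)[C@H:4]1[O:7][N:6]=[C:5](C(C)=O)[O:1]1`: the bonds you have to make are C5-O1 and O7-C4. As drawn, from left to right, this step is a 1,3-dipolar cycloaddition of a nitrile oxide to a carbonyl group. What are the two molecules on the left? One is the nitrile oxide `CC(=O)[C:5]#[N+:6][O-:7]`, where C5 is triple-bonded to N6 and also bears an acetyl group. N6 carries the positive formal charge, and O7, attached to N6, carries the negative one. The other is the aldehyde `CO[C@H](C)[CH:4]=[O:1]`, where C4 is double-bonded to O1. C4 also bears one hydrogen and a stereogenic carbon with a methoxy group and a methyl group. And the right side? You find one molecule, `CO[C@H](C)[C@H:4]1[O:7][N:6]=[C:5](C(C)=O)[O:1]1`, with a five-membered ring of two oxygens, one nitrogen and two carbons. Which bond has to break? None outright: O1-C4 drops to a single bond, and C5-N6, triple in the nitrile oxide, is double in the product. What becomes of the formal charges? N6 and O7 carry none in the product. What is new at C4? It now bears two oxygens, O1 and O7, and it is a stereocentre as drawn. At C5 you now see O1 and N6 beside the acetyl group. The energies are electronic, in the gas phase; only the level of the energy changes: the geometries are those of B3LYP-D3(BJ)/def2-SVP; reaction energies are differences between the separate, relaxed molecules of the two sides. At B3LYP-D3(BJ)/def2-SVP this step's reaction energy is -35.3 kcal/mol; at B3LYP-D3(BJ)/def2-TZVP it is -31.2 kcal/mol; that is a shift of +4.1 kcal/mol. Within the class, over 73 counted steps, shifts run from +2.8 kcal/mol to +4.9 kcal/mol in eight cases of ten, with a median of +3.9 kcal/mol; this step is among those counted and lies inside that span. With a further step of this class in hand, the class's rule gives its reaction energy at B3LYP-D3(BJ)/def2-TZVP as the one at B3LYP-D3(BJ)/def2-SVP plus 3.9 kcal/mol, give or take 1.1 kcal/mol, as far as that span reaches from the median; such a margin covers the move from one level to the other and says nothing of the error left at the second. Applied to this step, the rule turns -35.3 kcal/mol into -31.4 kcal/mol (plus 3.9 kcal/mol), where B3LYP-D3(BJ)/def2-TZVP gives -31.2 kcal/mol, a gap of 0.2 kcal/mol, inside the margin. On the same geometries the more reliable ωB97M-V/def2-TZVP gives this step a reaction energy of -42.7 kcal/mol.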